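Question: how high is the barrier, and what does the transition state look like, when methane `C` adds to `CC(C)=[O+][C-](C)O` to give `CC(C)OC(C)(C)O`?

The forecaster pictured the first reactant as a species with two unlike carbon ends, one positive and one carbanionic. It reasoned that the carbanionic end would push into the methane carbon, while the hydrogen would slide to the electrophilic end. The forecaster judged methane to be a very poor partner, and it argued that its bond to hydrogen should be strong and unpolarised. It thought that this bond could share electrons with the incoming carbon only once the geometry was distorted. The forecaster also reasoned that the two methyl groups on the positive end would ease its need for hydride, and that the hydroxyl and methyl groups on the other end would damp the carbanion. The forecaster concluded that the barrier should be that of a hard activation of a bond to hydrogen by a stabilised dipole. The forecaster expected the neutral product to be much more stable than the reactants. It inferred that the transition state should therefore look like the reactants. The forecaster pictured the hydrogen as still closer to the methane carbon than to its new partner, and it expected the breaking bond to be stretched only a little.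

Now the structures as drawn, with labels: `C[C:4](C)=[O+:8][C-:3](C)O.[CH4:6]>>C[CH:4](C)[O:8][C:3](C)(O)[CH3:6]`. Three bonds change in the drawing. C3-C6 forms, C4-H6 forms, and C6-H6 breaks. The five reacting atoms C3, O8, C4, H6 and C6 make up a ring at the transition state, and the product side is one molecule.

The geometry comes next. The calculation gives a saddle point with 2.49 Å for C3-C6 and 1.46 Å for C4-H6 and 1.32 Å for C6-H6 at the transition state. On the two bonds to the hydrogen: C6-H6 at the transition state, 1.32 Å, is shorter than C4-H6, 1.46 Å.

For the electronic side, by bond order is meant the Wiberg bond order in the IAO basis, by charge the IAO charge, at B3LYP-D3(BJ)/def2-SVP on the data set's geometries. The calculation gives a bond order of 0.25 for C3-C6 at the transition state, a bond order of 0.39 for C4-H6 and a bond order of 0.56 for C6-H6. On how much each has changed: C3-C6 has made 26% of its change in bond order, C4-H6 has made 42% of its change in bond order, and C6-H6 has made 43% of its change in bond order. As a mean, the three forming and breaking bonds have made 37% of their change in bond order on average. The calculation also gives a synchronicity of 0.85 at the transition state. The bond between the carbanionic carbon and the oxygen has a bond order of 1.23 for C3-O8 at the transition state. The charges found are a charge of 0.41 e on C3, a charge of -0.60 e on C6 and a charge of 0.14 e on H6.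

Now the energies. Throughout, energies are given in electronic energy at B3LYP-D3/TZVP in the gas phase, unless something else is named, and a barrier is counted from the separate reactants, each as the data set optimised it on its own. The RGD1 data set reports no path followed from this saddle point at a DFT level; it assigned the saddle point to this reaction with a trained classifier; the energies, at B3LYP-D3/TZVP, are the set's own, and the bond orders and charges are ours, at B3LYP-D3(BJ)/def2-SVP on the set's geometries. For the forward direction the calculation gives a barrier in electronic energy at B3LYP-D3/TZVP in the gas phase (above the separate reactants, each as the data set optimised it on its own) that comes to 16.4 kcal/mol. Between the two sides it gives a reaction energy in electronic energy at B3LYP-D3/TZVP in the gas phase (between the molecules of the two sides, each as the data set optimised it on its own) that comes to -71.0 kcal/mol. For the back reaction it gives a reverse barrier of 87.4 kcal/mol in electronic energy at B3LYP-D3/TZVP in the gas phase (above the product as the data set optimised it on its own).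

The verdicts come item by item. On the forming bond to hydrogen: the blind forecast of 1.45 Å for C4-H6 at the transition state is 0.01 Å shorter than the calculated value and counts as a hit. On the breaking bond: the forecast of 1.30 Å for C6-H6 is 0.02 Å shorter than the calculated value and counts as a hit. On the position of the saddle point: the blind forecast that the transition state would be early holds: the transition state is early. On the height of the barrier: the blind forecast of 38.0 kcal/mol for the barrier in electronic energy at B3LYP-D3/TZVP in the gas phase (above the separate reactants, each as the data set optimised it on its own) lies 21.6 kcal/mol over the calculated value.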